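Question: what has to be made and broken in the step `CN(C)C(=O)c1cc[c:6]([N+:1]#[C-:9])cc1>>CN(C)C(=O)c1cc[c:6]([C:9]#[N:1])cc1`, and what do two calculations on one set of geometries give for its barrier, here and as an allowance for a next step of its class?

C6-C9 has to be made and C6-N1 has to be broken. As drawn, from left to right, this step is a rearrangement of an isocyanide to a nitrile.

The reactant is built on a benzene ring, a six-membered ring of carbons with two groups on opposite ring carbons. One of these carbons is C6, which bears the isocyano group through N1. N1 has two neighbours, C6 and C9, and is drawn with a positive formal charge and a triple bond to C9. C9 is the terminal atom of the group, with a negative formal charge and N1 as its one neighbour. The two ring carbons next to C6 each carry a hydrogen. The ring carbon across from C6, three ring bonds away, bears the dimethylamide group: a carbonyl carbon attached to the ring, with its oxygen and a nitrogen that carries two methyl groups. The ring bonds and the dimethylamide group are drawn alike on both sides of the arrow, and N1 and C9 stay bonded to each other. In the product the new bond is C6-C9: C6 now bears the cyano group through C9, N1 is the terminal atom, and both atoms of that group are formally neutral.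

The geometries come from B3LYP-D3(BJ)/def2-SVP; the barriers, electronic energies in the gas phase, count from the reactant at its lowest located minimum. -2.7 kcal/mol: by so much this step's barrier moves from B3LYP-D3(BJ)/def2-SVP, 42.2 kcal/mol, to B3LYP-D3(BJ)/def2-TZVP, 39.5 kcal/mol. Of its class 192 steps are computed alike: for them that move has a median of -2.8 kcal/mol, and eight of ten lie between -3.4 kcal/mol and -2.5 kcal/mol: this step lies inside that span. In eight of ten or more of these steps the class's median, added to the barrier at B3LYP-D3(BJ)/def2-SVP, gave the barrier at B3LYP-D3(BJ)/def2-TZVP to within 0.6 kcal/mol: on a next step of the class computed alike allow for that much. Tried on this step: 39.4 kcal/mol expected, 39.5 kcal/mol found at B3LYP-D3(BJ)/def2-TZVP: off by 0.1 kcal/mol, inside the allowance.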